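To be broken in `CO[C:1]1=[C:5](F)[CH2:9][C:3](=O)[O:6][CH2:7]1>>CO[C:1]([C:5](F)=[CH2:9])=[CH2:7].O=[C:3]=[O:6]` are two ring bonds, C9-C3 and C7-O6, and no bond is made between atoms that stand apart in the reactant. The reactant is a six-membered cyclic ester with one carbon-carbon double bond in its ring. That ring runs from the carbonyl carbon C3 through the ring oxygen O6 to the methylene carbon C7, on to C1, which carries a methoxy group, across the double bond to C5, which carries a fluorine atom, and through the methylene carbon C9 back to C3. Both methylene carbons bear only hydrogens besides their ring bonds. With the two ring bonds gone, C3 and O6 leave with the carbonyl oxygen as carbon dioxide, in which O6-C3 rises to a double bond. In the four-carbon chain that stays, C9-C5 and C1-C7 rise to double bonds and C5-C1 drops to a single bond, which gives an open-chain diene with C7 and C9 as its methylene ends.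

As drawn, this reaction is a retro-hetero-Diels-Alder loss of carbon dioxide from a 3,6-dihydro-2-pyranone to a diene; a card (the numbers of one class's reactions, counted together) of that class is counted over 45 such reactions that we have computed ourselves; without exception they start from a 3,6-dihydro-2-pyranone with groups at positions 4 and 5, neither of them an aryl or hetaryl group; each holds 9 to 12 non-hydrogen atoms in all. All energies here are electronic, at ωB97M-V/def2-TZVP//B3LYP-D3(BJ)/def2-SVP in the gas phase, and a barrier is measured from the minimum at the reactant end of the path. On the card the middle eight tenths of the barriers run from 36.4 kcal/mol to 50.5 kcal/mol, around a median of 45.3 kcal/mol. With each member left out in turn, the median of the others misses its barrier by 3.3 kcal/mol on the mean and comes within two kcal/mol for 58% of them. Made without this reaction, the estimate is 45.4 kcal/mol. This reaction's calculated barrier is 44.2 kcal/mol. This reaction's barrier falls inside the span of eight of ten of the card's barriers. At 1.2 kcal/mol too high, the estimate's miss is smaller than the card's mean error of 3.3 kcal/mol. At the saddle point, C9-C3 measures 1.69 Å to 1.80 Å in eight of ten of the card's reactions, 1.75 Å by the card's estimate and 1.71 Å in the calculation; C7-O6 measures 2.14 Å to 2.22 Å in eight of ten of the card's reactions, 2.19 Å by the card's estimate and 2.15 Å in the calculation.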